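`O=[S@:2]1[O:3][CH2:9][CH:7]=[CH:4][C@H:1]1c1ccc(Br)cc1`

In the reactant, a six-membered sultine ring, C1 carries a para-bromophenyl group and is bonded to S2 and to C4. S2 bears an exocyclic oxygen and is bonded to the ring oxygen O3, and O3 is bonded to the methylene carbon C9. C9 is bonded to C7, and a double bond joins C7 to C4. The step as drawn is `O=[S@:2]1[O:3][CH2:9][CH:7]=[CH:4][C@H:1]1c1ccc(Br)cc1>>O=[S:2]=[O:3].Brc1ccc(/[CH:1]=[CH:4]/[CH:7]=[CH2:9])cc1`. As drawn, from left to right, this step is a retro-hetero-Diels-Alder loss of sulfur dioxide from a sultine to a diene. In this step C1-S2 and C9-O3 break. C4-C7 drops to a single bond, C1-C4 and C7-C9 rise to double bonds, and O3-S2 gains double-bond character. The products are sulfur dioxide and a diene whose end carbon C1 still carries the para-bromophenyl group.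

From these structures the carbon-sulfur bond should be the weaker of the two bonds that break. The forecaster expected that bond to run ahead of the carbon-oxygen bond, and C1 would then take on partial allylic and benzylic character. The para-bromophenyl ring should delocalize that character and ease the barrier. The methylene at C9 would offer no such help. The forecaster reasoned that the new sulfur-oxygen double bond and the conjugated diene would roughly balance the two broken bonds, so the reaction should end slightly uphill.

How high the climb lies is a question for the calculation. Unless something else is named, an energy here is an electronic energy at ωB97M-V/def2-TZVP on geometries from B3LYP-D3(BJ)/def2-SVP in the gas phase, and a barrier is counted from the reactant at its lowest located minimum. For this saddle point the calculation finds a 24.0 kcal/mol barrier in electronic energy above the reactant at its lowest located minimum at ωB97M-V/def2-TZVP//B3LYP-D3(BJ)/def2-SVP in the gas phase. The blind forecast of 25.0 kcal/mol for the barrier in electronic energy above the reactant at its lowest located minimum at ωB97M-V/def2-TZVP//B3LYP-D3(BJ)/def2-SVP in the gas phase came out 1.0 kcal/mol too high, which counts as a hit.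

The same saddle point can be quoted at other levels. With the saddle point and the minima on both sides kept as optimised at B3LYP-D3(BJ)/def2-SVP, the barrier in electronic energy above the reactant at its lowest located minimum in the gas phase comes to 18.4 kcal/mol at B3LYP-D3(BJ)/def2-SVP, 13.8 kcal/mol at B3LYP-D3(BJ)/def2-TZVP, 27.6 kcal/mol at M06-2X/6-31G(d), 26.6 kcal/mol at ωB97X-D/def2-SVP and 24.0 kcal/mol at ωB97M-V/def2-TZVP. Each figure can also be read against the level of the geometry itself. Within one functional, set against B3LYP-D3(BJ)/def2-SVP, B3LYP-D3(BJ)/def2-TZVP//B3LYP-D3(BJ)/def2-SVP lowers the barrier, counted from the reactant at its lowest located minimum, by 4.6 kcal/mol, both in electronic energy in the gas phase. Next comes a different functional and basis: set against B3LYP-D3(BJ)/def2-SVP, M06-2X/6-31G(d)//B3LYP-D3(BJ)/def2-SVP raises the barrier, counted from the reactant at its lowest located minimum, by 9.2 kcal/mol, both in electronic energy in the gas phase. For a third comparison, with the basis kept, set against B3LYP-D3(BJ)/def2-SVP, ωB97X-D/def2-SVP//B3LYP-D3(BJ)/def2-SVP raises the barrier, counted from the reactant at its lowest located minimum, by 8.3 kcal/mol, both in electronic energy in the gas phase.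

A continuum solvent comes last. Going from the gas phase to a conductor-like polarizable continuum model of toluene at B3LYP-D3(BJ)/def2-SVP, in electronic energy, moves the barrier, counted from the reactant at its lowest located minimum, by 0.5 kcal/mol, which counts as about the same. Going from the gas phase to the SMD (solvation model based on density) continuum model of toluene at B3LYP-D3(BJ)/def2-SVP, in electronic energy, moves the barrier, counted from the reactant at its lowest located minimum, by 0.5 kcal/mol, which counts as about the same. With a second solvent, going from the gas phase to a conductor-like polarizable continuum model of acetonitrile at B3LYP-D3(BJ)/def2-SVP, in electronic energy, moves the barrier, counted from the reactant at its lowest located minimum, by 1.0 kcal/mol, which counts as about the same.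

What remains is where the step leads. The step has a 3.8 kcal/mol reaction energy in electronic energy between the minima at the two ends of the path at ωB97M-V/def2-TZVP//B3LYP-D3(BJ)/def2-SVP in the gas phase. The calculation also gives a 6.0 kcal/mol reaction energy in electronic energy between the minima at the two ends of the path at B3LYP-D3(BJ)/def2-SVP in the gas phase. The step further shows a 6.3 kcal/mol reaction energy in electronic energy between the separate, relaxed molecules of the two sides at ωB97M-V/def2-TZVP//B3LYP-D3(BJ)/def2-SVP in the gas phase. The blind forecast of 4.0 kcal/mol for the reaction energy in electronic energy between the separate, relaxed molecules of the two sides at ωB97M-V/def2-TZVP//B3LYP-D3(BJ)/def2-SVP in the gas phase came out 2.3 kcal/mol too low.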